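Take a look at the reaction as drawn: `C/[N:9]=[CH:6]/[CH:8]=[C:5](/c1ccco1)[CH3:1]>>C[NH:9]/[CH:6]=[CH:8]\[C:5](c1ccco1)=[CH2:1]`. What sits on the reacting atoms? C1 is a methyl carbon carrying H1, and it hangs on C5. C5 also bears a furan ring and is double-bonded to C8. C8 is joined to C6, and C6 is double-bonded to N9, which carries a methyl group of its own. Which bonds must change? H1-C1 breaks and H1-N9 forms. Along the chain, C1-C5 rises to a double bond, C5-C8 drops to a single bond, C8-C6 rises to a double bond and C6-N9 drops to a single bond.

As drawn, from left to right, this step is a [1,5] sigmatropic shift of hydrogen from a methyl group, cis to the imine carbon and facing the lone pair of nitrogen, to the nitrogen of a 1-azadiene, giving a dienamine.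

That leaves you with some questions. How high is the barrier at this one saddle point? From which starting point do you count it? Does the number move when you change the level of theory, or the medium? And where does the step lead?

Before any number, you need a convention: unless something else is named, an energy here is an electronic energy at ωB97M-V/def2-TZVP on geometries from B3LYP-D3(BJ)/def2-SVP in the gas phase and a barrier is counted from the reactant at its lowest located minimum. For the shift of H1, the calculation finds a 30.7 kcal/mol barrier above the reactant at its lowest located minimum, in electronic energy at ωB97M-V/def2-TZVP//B3LYP-D3(BJ)/def2-SVP in the gas phase. Does the count have another starting point? It does, and from there the same saddle point has a 29.0 kcal/mol barrier above the minimum at the reactant end of the path, in electronic energy at ωB97M-V/def2-TZVP//B3LYP-D3(BJ)/def2-SVP in the gas phase.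

Now hold the geometries still and swap the level. What does each one give? With the saddle point and the minima on both sides kept as optimised at B3LYP-D3(BJ)/def2-SVP, the barrier in electronic energy above the reactant at its lowest located minimum in the gas phase comes to 26.2 kcal/mol at B3LYP-D3(BJ)/def2-SVP, 29.9 kcal/mol at M06-2X/6-311+G(d,p), 29.8 kcal/mol at ωB97X-D/6-311+G(d,p), 27.4 kcal/mol at ωB97X-D/def2-SVP and 30.7 kcal/mol at ωB97M-V/def2-TZVP. How far does each move from the level that made the geometries? In the first comparison, from B3LYP-D3(BJ)/def2-SVP to M06-2X/6-311+G(d,p)//B3LYP-D3(BJ)/def2-SVP the barrier, counted from the reactant at its lowest located minimum, rises by 3.7 kcal/mol; both barriers are in electronic energy in the gas phase. In the second, from B3LYP-D3(BJ)/def2-SVP to ωB97X-D/6-311+G(d,p)//B3LYP-D3(BJ)/def2-SVP the barrier, counted from the reactant at its lowest located minimum, rises by 3.6 kcal/mol; both barriers are in electronic energy in the gas phase. In the third, from B3LYP-D3(BJ)/def2-SVP to ωB97X-D/def2-SVP//B3LYP-D3(BJ)/def2-SVP the barrier, counted from the reactant at its lowest located minimum, rises by 1.2 kcal/mol; both barriers are in electronic energy in the gas phase.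

Last comes the medium. What does a continuum do to the count? In the first case, the barrier, counted from the reactant at its lowest located minimum, rises by 1.5 kcal/mol on the way from the gas phase into a conductor-like polarizable continuum model of acetonitrile, at B3LYP-D3(BJ)/def2-SVP, in electronic energy. With the other model of that solvent, the barrier, counted from the reactant at its lowest located minimum, rises by 1.3 kcal/mol on the way from the gas phase into the SMD (solvation model based on density) continuum model of acetonitrile, at B3LYP-D3(BJ)/def2-SVP, in electronic energy. Turn to the second solvent, and the barrier, counted from the reactant at its lowest located minimum, moves by 0.8 kcal/mol on the way from the gas phase into a conductor-like polarizable continuum model of toluene, at B3LYP-D3(BJ)/def2-SVP, in electronic energy: the two values count as about the same. With its other model, the barrier, counted from the reactant at its lowest located minimum, moves by 0.3 kcal/mol on the way from the gas phase into the SMD (solvation model based on density) continuum model of toluene, at B3LYP-D3(BJ)/def2-SVP, in electronic energy: the two values count as about the same.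

Where does the step lead? The step has a 5.4 kcal/mol reaction energy between the minima at the two ends of the path, in electronic energy at ωB97M-V/def2-TZVP//B3LYP-D3(BJ)/def2-SVP in the gas phase. It also has a 5.7 kcal/mol reaction energy between the minima at the two ends of the path, in electronic energy at B3LYP-D3(BJ)/def2-SVP in the gas phase.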